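Look first at the atoms that react: `c1c(O)ccc([C@H]2Oc3ccc(/C=C/c4cc(OC)cc(c4)OC)cc3[C@@H]2c2[c:1]c(cc(O)c2)OC[CH:6]=[CH2:8])c1>>O(c1cc(OC)cc(/C=C/c2ccc3O[C@@H]([C@H](c3c2)c2[c:1]3[C@@H:6]([CH2:8])COc3cc(O)c2)c2ccc(O)cc2)c1)C`. C1 is an arene carbon that carries no hydrogen and bears the unpaired electron. One neighbour of C1 holds the allyloxy oxygen, and the other holds the ring system that makes up the rest of the molecule. C6 is the inner alkene carbon of the allyl group, and C8 is its terminal methylene.

What has to change? One bond forms, C6-C1, and C8-C6 drops to a single bond. In the product, C8 carries the unpaired electron. The change drawn is a closure of a five-membered ring by an aryl radical on an allyl group.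

What would you expect from these structures alone? The forecaster reasoned that the aryl radical would be very reactive. It thought that the short tether would be flexible enough to bring the alkene to the radical. Freezing the rotations of the tether should add an entropy cost to the free energy barrier. The forecaster judged that the transition state would be early. Its forming C6-C1 bond should stay long, but the ring constraint should keep it from being extremely long.

Now to the transition state: how long is the forming bond? The optimised structures have a C6-C1 distance of 2.32 Å at the saddle and C6-C1 measuring 1.53 Å at the path's product end. The blind forecast of 2.35 Å for C6-C1 in the transition state came out 0.03 Å too long.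

And the alkene bond? The calculation shows a C8-C6 separation of 1.32 Å at the path's start, C8-C6 measuring 1.34 Å at the transition state and C8-C6 measuring 1.48 Å at the path's product end.

How large is the barrier? For the energies, barriers count from the minimum at the start of the path, in gas-phase free energy (298 K, 1 atm, Grimme's treatment of low modes). The energies and structures rest on OrbMol v2, a neural network potential. The closure faces a barrier of 2.2 kcal/mol. The blind guess of 6.0 kcal/mol for the barrier lay 3.8 kcal/mol too high. The barrier comes from one initial conformer.

Where does the step finish? The closure comes with a -32.1 kcal/mol reaction energy from one end of the path to the other. The potential was fitted to ωB97M-V in def2-TZVPD.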